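`CC[N:1]=[N+:3]=[N-:9].COC(=O)C[C:5]#[CH:4]>>CC[n:1]1[n:3][n:9][cH:4][c:5]1CC(=O)OC`

`N#CC[N:1]=[N+:3]=[N-:9].COC(=O)C[C:5]#[CH:4]>>COC(=O)C[c:5]1[n:1](CC#N)[n:3][n:9][cH:4]1`

As drawn, from left to right, either reaction is a 1,3-dipolar cycloaddition of an azide to an alkyne.

Both reactions use the same alkyne, a methyl ester with a terminal triple bond between C4 and C5. C4 carries a hydrogen, and C5 carries a methylene group joined to the ester carbonyl. The partner in each reaction is an organic azide, a chain of three nitrogens: N1 carries the substituent, N3 stands in the middle with a formal positive charge, and N9 is the end atom with a formal negative charge. In the ethyl member and the cyanomethyl member alike, two bonds form, N1-C5 and N9-C4, and no bond breaks as drawn. The three nitrogens and the two alkyne carbons close into a ring of five atoms, and C5-C4, drawn triple in the alkyne, becomes a ring bond. The one change lies in the substituent on N1, an atom that gains a bond. Each substituent is attached through a methylene carbon, and the difference sits one atom beyond it: a methyl group in the ethyl member, a cyano group in the cyanomethyl member. Each product is a triazole with the substituent on N1, the ester-bearing methylene on the neighbouring C5, and a hydrogen on C4.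

The numbers compared are electronic energies at B3LYP-D3(BJ)/def2-SVP; two barriers that lie 1.0 kcal/mol or less apart count as too close to call; for either member a barrier is the height above the separated molecules; both media use one set of geometries, optimised in the gas phase.

In the gas phase the calculation gives 10.9 kcal/mol for the ethyl member and 8.7 kcal/mol for the cyanomethyl member; the cyanomethyl member's is the lower by 2.2 kcal/mol.

In a conductor-like polarizable continuum model of toluene, the ethyl member has a barrier of 12.9 kcal/mol and the cyanomethyl member one of 11.2 kcal/mol: the cyanomethyl member has the lower barrier, by 1.7 kcal/mol.

With the change of medium the ethyl member's barrier moves by +2.0 kcal/mol and the cyanomethyl member's by +2.5 kcal/mol; the gap between the two, counted as the cyanomethyl member's barrier less the ethyl member's, changes from -2.2 kcal/mol to -1.7 kcal/mol, by 0.5 kcal/mol.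

Over 697 counted pairs, made of 504 reactions of this class, 1.1 kcal/mol is the median size of a barrier's move and 0.2 kcal/mol that of a gap's; eight of ten gaps move by 0.5 kcal/mol or less; 370 of the pairs have a gap that is called in the gas phase: in the conductor-like model of toluene the order is kept in 329 of these, turned round in none and too close to call in 41; this pair is among those counted.

Should a further pair of this class come up, what the gap is in the gas phase serves as the estimate in the conductor-like model of toluene, and eight of ten stay within 0.5 kcal/mol of that; a barrier by itself moves by 1.1 kcal/mol in the median, at least twice as far as a gap (0.2 kcal/mol); these numbers are on the change of medium alone, not on how true the continuum model is.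

For this pair the gap's move is 0.5 kcal/mol: within the 0.5 kcal/mol that covers eight cases of ten; the pair's order holds: the cyanomethyl member has the lower barrier in the gas phase and in the conductor-like model of toluene.

How often such an estimate holds was counted on some computed cases of the class; for further cases it may hold less often.

On the same geometries the more reliable ωB97M-V/def2-TZVP gives gas-phase barriers of 17.4 kcal/mol for the ethyl member and 15.7 kcal/mol for the cyanomethyl member.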